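`CC(C)(C)O[C:4](=[CH2:2])[CH-:5][N+:3](C)=[CH2:8]>>CC(C)(C)O[C:4]1=[CH:5][N:3](C)[CH2:8][CH2:2]1`

`CC(C)O[C:4](=[CH2:2])[CH-:5][N+:3](C)=[CH2:8]>>CC(C)O[C:4]1=[CH:5][N:3](C)[CH2:8][CH2:2]1`

Read from left to right, both reactions drawn here are of one class: each is a 1,5-electrocyclisation of a C-vinyl azomethine ylide.

The tert-butoxy member and the isopropoxy member differ in one group. In the tert-butoxy member, the carbon bound to the ether oxygen carries three methyl groups; in the isopropoxy member, it carries two methyl groups and a hydrogen. The rest of the two drawings is identical. Each starting material is an open chain with opposite charges on neighbouring atoms: C5 carries the negative charge and N3 the positive one. N3 also bears a methyl group and is double-bonded to the methylene end C8. C5 is joined to C4, which is double-bonded to the methylene end C2. In both reactions the two ends of the chain meet: C8-C2 forms, and no bond breaks. N3-C8 drops to a single bond, C4-C2 drops to a single bond, and C5-C4 rises to a double bond. The changed group stands on C4, the atom next to C2, which is one end of the new bond. Each product is a neutral five-membered ring of N3, C8, C2, C4 and C5, and it keeps the methyl group on N3 and the changed group.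

For either member a barrier is the height above the reactant at its lowest located minimum; the numbers compared are electronic energies at B3LYP-D3(BJ)/def2-SVP; both media use one set of geometries, optimised in the gas phase; a gap is called only where it is larger than 1.0 kcal/mol. The tert-butoxy member's barrier stands at 10.1 kcal/mol and the isopropoxy member's at 11.3 kcal/mol in the gas phase: the two lie 1.2 kcal/mol apart, and the tert-butoxy member has the lower barrier. In a conductor-like polarizable continuum model of toluene the barrier is 10.4 kcal/mol for the tert-butoxy member and 11.4 kcal/mol for the isopropoxy member: 1.0 kcal/mol apart, and so too close to call. Going from the gas phase to the conductor-like model of toluene, the barrier of the tert-butoxy member moves by +0.3 kcal/mol, that of the isopropoxy member by +0.1 kcal/mol; taken as the isopropoxy member's barrier less the tert-butoxy member's, the gap is +1.2 kcal/mol in the gas phase and +1.0 kcal/mol in the conductor-like model of toluene, a move of 0.2 kcal/mol. Over 141 counted pairs, made of 99 reactions of this class, 0.2 kcal/mol is the median size of a barrier's move and 0.2 kcal/mol that of a gap's; eight of ten gaps move by 0.5 kcal/mol or less; 72 of the pairs have a gap that is called in the gas phase: in the conductor-like model of toluene the order is kept in 62 of these, turned round in none and too close to call in 10; the count takes in this pair too. With a further pair of the class in view, the estimate of the gap in the conductor-like model of toluene is the gap in the gas phase, to within 0.5 kcal/mol in eight cases of ten; the barriers themselves move no further in this class: 0.2 kcal/mol in the median against 0.2 kcal/mol; the 0.5 kcal/mol comes from the spread of the gaps' moves and says nothing of the error of the continuum model. Here the gap moves by 0.2 kcal/mol, which is within the allowance of 0.5 kcal/mol; the pair's order, called in the gas phase, comes too close to call in the conductor-like model of toluene.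

How often such an estimate holds was counted on some computed cases of the class; for further cases it may hold less often.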